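`C/[CH:2]=[C:8](\N)[NH:3][C:7]#N`

What has to be known about this rearrangement, and what can be read off the drawing alone? Start with the ring of atoms in which the bonds change. It has four members: C2, C8, N3 and C7. In the reactant `C/[CH:2]=[C:8](\N)[NH:3][C:7]#N` three of its sides are already bonds. C2 is joined to C8 by the drawn double bond, C8 carries N3, and N3 carries the cyano carbon C7. The fourth side, between C7 and C2, is open.

The product `[H]/[N:3]=[C:8](\N)[CH:2](C)[C:7]#N` shows what has to happen. The cyano group now stands on C2, the carbon that also bears the methyl group. The bond C2-C7 forms. The bond N3-C7 breaks. In the drawings C8-C2 drops to a single bond, and N3-C8 rises to a double bond. The amino group on C8 and the hydrogen on N3 stay where they are. One bond forms and one breaks, and the cyano group moves as a whole from nitrogen to carbon.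

The drawings leave several things open. Where on the path does the transition state lie? How long are C2-C7 and N3-C7 on the way up, and at the product end? How high is the barrier?

Two conventions come before any number. For the energies, barriers are counted from the minimum at the reactant end of the path; unless something else is named they are given in electronic energy, in the gas phase, at B3LYP-D3(BJ)/def2-SVP. For the bonds, the bond orders are of Wiberg's kind, in the IAO basis.

The place to look on the way up is C7, held between the nitrogen it starts on and the carbon it is going to. How close has it come to C2, and how firmly does N3 still hold it? According to the computed path, 26% into the stretch of the path in which the bonds change, the electronic energy at B3LYP-D3(BJ)/def2-SVP in the gas phase stands at 45.8 kcal/mol above the minimum at the reactant end of the path; C2-C7 is 2.03 Å long (bond order 0.31), N3-C7 is 1.42 Å long (1.01).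

Where is the top of the path? In the calculation the transition state lies at 39% of the stretch of the path in which the bonds change. What does that place mean for the bond changes? Here judged by how far the bond changes have come, the transition state is early. How does each of the two bonds stand on its own scale? For the new bond, C2-C7 is half changed at 38% of the stretch of the path in which the bonds change. For the old one, N3-C7 is half changed at 58% of that stretch. Is there a resting place anywhere between the two ends? On this count the path has a single stage.

Now the height. The path's own top gives a barrier in electronic energy above the minimum at the reactant end of the path at B3LYP-D3(BJ)/def2-SVP in the gas phase that comes to 49.1 kcal/mol. A sceptic asks whether a second method says something else for the same geometries. That check yields a barrier in electronic energy above the minimum at the reactant end of the path at ωB97M-V/def2-TZVP//B3LYP-D3(BJ)/def2-SVP in the gas phase that comes to 50.3 kcal/mol.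

What remains is the product end. The thing to look at there is again C7, now seen from the side of C2, and what is left of its tie to N3. Near that end, 97% into the stretch of the path in which the bonds change, the electronic energy at B3LYP-D3(BJ)/def2-SVP in the gas phase stands at 11.3 kcal/mol above the minimum at the reactant end of the path; C2-C7 is 1.52 Å long (bond order 0.99), N3-C7 is 2.10 Å long (0.11).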